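`[CH:3]#[N+:6][O-:2].C/[CH:4]=[N:7]/C`

Look at C3-N7 and O2-C4 in `[CH:3]#[N+:6][O-:2].C/[CH:4]=[N:7]/C>>C[C@@H:4]1[O:2][N:6]=[CH:3][N:7]1C`: what has to be made, and what has to be broken? The step drawn here, read from left to right, is a 1,3-dipolar cycloaddition of a nitrile oxide to an imine. On the left you have two molecules. In the nitrile oxide, C3 carries a hydrogen and a triple bond to N6, and N6, formally positive, is bonded to O2, formally negative. The imine has a double bond from C4 to N7; C4 carries a methyl group and a hydrogen, and N7 carries a methyl group. On the right you have one neutral molecule, a five-membered ring running O2, N6, C3, N7, C4. What is new? C3-N7 forms and O2-C4 forms, each joining the two molecules. What is gone? No bond breaks outright: C3-N6 drops to a double bond, and N7-C4 drops to a single bond. The formal charges on N6 and O2 are gone as well. C4 now carries O2 and N7, and the product is drawn with C4 as a stereocentre of one definite configuration. Each reaction energy is taken between the separate, relaxed molecules of the two sides; electronic energies in the gas phase are used throughout; the geometries come from B3LYP-D3(BJ)/def2-SVP and stay the same at both levels. The reaction energy of this step is -43.3 kcal/mol at M06-2X/def2-TZVP, -45.1 kcal/mol at ωB97M-V/def2-TZVP; that is a shift of -1.8 kcal/mol. Among the 74 steps counted for this class, shifts run from -3.5 kcal/mol to -1.8 kcal/mol in eight cases of ten, with a median of -2.8 kcal/mol; among those counted, this step lies at the upper end of that span. On a further step of the class, the estimate of the reaction energy at ωB97M-V/def2-TZVP is the value at M06-2X/def2-TZVP less 2.8 kcal/mol, give or take 1.0 kcal/mol (how far that span reaches from its median); the margin tells how well the one level can stand in for the other in this class, not how accurate either is. For this step the rule yields -43.3 kcal/mol less 2.8 kcal/mol, that is -46.1 kcal/mol; at ωB97M-V/def2-TZVP the calculation gives -45.1 kcal/mol, 1.0 kcal/mol away, inside the margin.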